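`CCc1cccc([C:9]#[N+:7][S-:3])c1.CO[CH:6]=[CH2:1]`

Notes to self, structures before anything else. C9 carries a benzene ring with an ethyl group on it, and the chain runs on from C9 to N7, which has the formal plus charge, and to S3, which has the formal minus charge. On the alkene, C6 bears the methoxy group through its oxygen and C1 is a bare methylene end: `CCc1cccc([C:9]#[N+:7][S-:3])c1.CO[CH:6]=[CH2:1]>>CCc1cccc([C:9]2=[N:7][S:3][C@@H:6](OC)[CH2:1]2)c1`

Two bonds form, C9-C1 and S3-C6. C1-C6 drops to a single bond. C9-N7 is drawn triple on the left and double on the right. The product holds a five-membered ring. The step drawn here, read from left to right, is a 1,3-dipolar cycloaddition of a nitrile sulfide to an alkene.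

How high is the climb to the saddle point of this step? And which number deserves the name "the barrier", once the kind of energy, the level and the medium can each change? Start from one fixed convention. The level is ωB97M-V/def2-TZVP//B3LYP-D3(BJ)/def2-SVP in the gas phase and the energies are given in electronic energy, unless something else is named; a barrier is counted from the separated molecules. On that footing the step has a 9.5 kcal/mol barrier in electronic energy above the separated molecules at ωB97M-V/def2-TZVP//B3LYP-D3(BJ)/def2-SVP in the gas phase.

Now through the kinds of energy, one at a time. With the zero-point term in, the calculation has a 10.0 kcal/mol barrier in electronic energy with zero-point energy above the separated molecules at ωB97M-V/def2-TZVP//B3LYP-D3(BJ)/def2-SVP in the gas phase. The enthalpy of activation is the enthalpy of the saddle point minus that of the separated molecules, thermal terms included. For this step that means a 9.8 kcal/mol barrier in enthalpy above the separated molecules at ωB97M-V/def2-TZVP//B3LYP-D3(BJ)/def2-SVP in the gas phase. Free energy is the next kind, and here the saddle point stands at a 21.8 kcal/mol barrier in free energy (harmonic, 1 atm) above the separated molecules at ωB97M-V/def2-TZVP//B3LYP-D3(BJ)/def2-SVP in the gas phase. At the geometry's own level, going from electronic energy to free energy (harmonic, 1 atm) at B3LYP-D3(BJ)/def2-SVP in the gas phase raises the barrier, counted from the separated molecules, by 12.4 kcal/mol. A separate treatment of the low modes gives a 22.8 kcal/mol barrier in free energy (low modes after Grimme, 1 atm) above the separated molecules at ωB97M-V/def2-TZVP//B3LYP-D3(BJ)/def2-SVP in the gas phase. Switching the standard state brings a 19.9 kcal/mol barrier in free energy (harmonic, 1 M) above the separated molecules at ωB97M-V/def2-TZVP//B3LYP-D3(BJ)/def2-SVP in the gas phase. Both choices at once give a 20.9 kcal/mol barrier in free energy (low modes after Grimme, 1 M) above the separated molecules at ωB97M-V/def2-TZVP//B3LYP-D3(BJ)/def2-SVP in the gas phase.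

Next question: what do other levels make of the same structures? With the saddle point and the minima on both sides kept as optimised at B3LYP-D3(BJ)/def2-SVP, the barrier in electronic energy above the separated molecules in the gas phase comes to 4.1 kcal/mol at B3LYP-D3(BJ)/def2-SVP, 8.6 kcal/mol at M06-2X/6-31G(d), 9.9 kcal/mol at ωB97X-D/6-311+G(d,p), 10.6 kcal/mol at ωB97X-D/def2-TZVP and 9.5 kcal/mol at ωB97M-V/def2-TZVP. Taking the shifts one at a time, going from B3LYP-D3(BJ)/def2-SVP to M06-2X/6-31G(d)//B3LYP-D3(BJ)/def2-SVP, in electronic energy in the gas phase, raises the barrier, counted from the separated molecules, by 4.6 kcal/mol. Then, going from B3LYP-D3(BJ)/def2-SVP to ωB97X-D/6-311+G(d,p)//B3LYP-D3(BJ)/def2-SVP, in electronic energy in the gas phase, raises the barrier, counted from the separated molecules, by 5.8 kcal/mol. And going from B3LYP-D3(BJ)/def2-SVP to ωB97X-D/def2-TZVP//B3LYP-D3(BJ)/def2-SVP, in electronic energy in the gas phase, raises the barrier, counted from the separated molecules, by 6.5 kcal/mol.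

Continuum media come last, all on the bare electronic energy. Going from the gas phase to a conductor-like polarizable continuum model of acetonitrile at B3LYP-D3(BJ)/def2-SVP, in electronic energy, raises the barrier, counted from the separated molecules, by 1.8 kcal/mol. With the other model of that solvent, going from the gas phase to the SMD (solvation model based on density) continuum model of acetonitrile at B3LYP-D3(BJ)/def2-SVP, in electronic energy, raises the barrier, counted from the separated molecules, by 2.0 kcal/mol. For the second solvent, going from the gas phase to a conductor-like polarizable continuum model of toluene at B3LYP-D3(BJ)/def2-SVP, in electronic energy, moves the barrier, counted from the separated molecules, by 0.9 kcal/mol, which counts as about the same. Its other model completes the set: going from the gas phase to the SMD (solvation model based on density) continuum model of toluene at B3LYP-D3(BJ)/def2-SVP, in electronic energy, raises the barrier, counted from the separated molecules, by 1.6 kcal/mol.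

Where does the step lead? It ends on a reaction energy of -33.9 kcal/mol in electronic energy between the minima at the two ends of the path at B3LYP-D3(BJ)/def2-SVP in the gas phase. The same path has a reaction energy of -44.1 kcal/mol in electronic energy between the minima at the two ends of the path at ωB97M-V/def2-TZVP//B3LYP-D3(BJ)/def2-SVP in the gas phase.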